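How high is the barrier for the step `[C@@H]1(c2nc(c[nH]2)CCC)Cc2[c:1]([cH:4][cH:7]cc2)N1C(=O)[C@H](CC)N.[CH3:9]>>C1C2=CC=[CH:7][C@H:4]([CH3:9])[C:1]2N([C@@H]1c1nc(CCC)c[nH]1)C(=O)[C@H](CC)N`, and how long is C4-C9 at the transition state?

Let us go at this patiently, the way somebody would who has only the structures in hand. The forecaster pictured C4 turning tetrahedral and the unpaired electron spreading over the ring, with a large share on C1.

What happens here is an attack of a small carbon radical on a ring carbon of a six-membered aromatic ring.

Read the drawing carefully. C1 is the ring carbon bonded to the amide nitrogen of the five-membered ring, and C4 is its neighbour bearing hydrogen. C7 is the other ring neighbour of C4. The methyl carbon C9 bonds to C4, and in the product as drawn C4-C1 and C7-C4 are single bonds.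

Now for the reasoning from those structures. The forecaster reasoned that the strong new carbon-carbon bond would outweigh what the ring gave up. It reasoned that the transition state should therefore be early. The forecaster argued that the nitrogen on C1 would stabilise the developing spin and ease the barrier slightly. The acyl group on that nitrogen might add a small penalty near C4. Weak dispersion attraction between the radical and the substrate should ease the barrier a little further. The forecaster concluded that the barrier should lie a little under that of an unsubstituted arene. It reasoned that an early transition state should leave C4-C9 long.

Now to the calculation. Counting starts at the separate molecules, with gas-phase electronic energy. The energies and geometries come from OrbMol v2 (a neural network potential).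

Take the height of the step. The substrate and the methyl radical face a 7.1 kcal/mol barrier. The blind forecast of 8.0 kcal/mol for the barrier was 0.9 kcal/mol too high. The step as a whole carries a reaction energy that comes to -18.0 kcal/mol between the separate, relaxed molecules of both sides. One starting conformer underlies the barrier.

Now look at the two ring bonds at C4, the ones drawn single in the product. The calculation gives C4-C1 measuring 1.39 Å at the reactant end, C4-C1 measuring 1.41 Å at the saddle and C4-C1 measuring 1.49 Å at the path's end. Beside these stand C7-C4 measuring 1.39 Å in the path's first minimum, C7-C4 measuring 1.42 Å in the transition state and C7-C4 measuring 1.50 Å at the path's product end.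

That leaves the forming bond in your question. The optimised structures have a C4-C9 length of 1.55 Å at the end of the path and C4-C9 measuring 2.18 Å at the transition state. The guess of 2.30 Å for C4-C9 came out 0.12 Å too long. The potential mimics ωB97M-V/def2-TZVPD. To match DFT on steps of this kind, the energy of the separated reactants was raised by four tenths of a kcal/mol.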